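In `CCOC(=O)[C:7]#[N+:2][S-:8]`, an ethyl ester group sits directly on C7, and C7 is joined by a triple bond to N2. N2 carries S8, which ends the chain; the formal positive charge stands on N2 and the formal negative charge on S8. In `C/[CH:6]=[N:1]/C`, C6 bears a methyl group and a hydrogen, N1 bears a methyl group, and a double bond joins C6 to N1. The step as drawn is `CCOC(=O)[C:7]#[N+:2][S-:8].C/[CH:6]=[N:1]/C>>CCOC(=O)[C:7]1=[N:2][S:8][N:1](C)[C@@H:6]1C`. Two bonds form, C7-C6 and S8-N1, and these close a ring through C7, N2, S8, N1 and C6. C6-N1 drops to a single bond, and C7-N2 is drawn as a double bond on the product side. The product as drawn is a five-membered ring, with the ester group still on C7 and a methyl group still on each of C6 and N1.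

As drawn, from left to right, this step is a 1,3-dipolar cycloaddition of a nitrile sulfide to an imine. This way round is one of two ways in which these two partners could add; calculation alone does not settle which way such partners take in an experiment.

Two questions are open. How high does the saddle point of this step lie above the separated molecules, and how far does that number differ from level to level? The saddle point and the minima on both sides were optimised at B3LYP-D3(BJ)/def2-SVP, and each further level named here is a single point on those structures. In what comes next, energies are given in electronic energy at B3LYP-D3(BJ)/def2-SVP in the gas phase and a barrier is counted from the separated molecules, unless something else is named. For the saddle point, the calculation arrives at a barrier of 9.1 kcal/mol in electronic energy above the separated molecules at B3LYP-D3(BJ)/def2-SVP in the gas phase. The step as a whole carries a -32.7 kcal/mol reaction energy in electronic energy between the separate, relaxed molecules of the two sides at B3LYP-D3(BJ)/def2-SVP in the gas phase.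

What of B3LYP/6-31G(d), the level nearest in name to the geometry's own? On the same structures, the saddle point stands at a barrier of 18.6 kcal/mol in electronic energy above the separated molecules at B3LYP/6-31G(d)//B3LYP-D3(BJ)/def2-SVP in the gas phase. The step as a whole carries a -23.9 kcal/mol reaction energy in electronic energy between the separate, relaxed molecules of the two sides at B3LYP/6-31G(d)//B3LYP-D3(BJ)/def2-SVP in the gas phase. With B3LYP-D3(BJ)/def2-SVP as the reference, B3LYP/6-31G(d)//B3LYP-D3(BJ)/def2-SVP gives a barrier, counted from the separated molecules, that is 9.5 kcal/mol higher, in electronic energy in the gas phase.

Two levels remain, and they share a basis set: what do ωB97M-V/def2-TZVP and ωB97X-D/def2-TZVP give for this saddle point? The former places it at a barrier of 14.4 kcal/mol in electronic energy above the separated molecules at ωB97M-V/def2-TZVP//B3LYP-D3(BJ)/def2-SVP in the gas phase. For the step as a whole it gives a -43.5 kcal/mol reaction energy in electronic energy between the separate, relaxed molecules of the two sides at ωB97M-V/def2-TZVP//B3LYP-D3(BJ)/def2-SVP in the gas phase. With B3LYP-D3(BJ)/def2-SVP as the reference, ωB97M-V/def2-TZVP//B3LYP-D3(BJ)/def2-SVP gives a barrier, counted from the separated molecules, that is 5.3 kcal/mol higher, in electronic energy in the gas phase. The latter places the saddle point at a barrier of 16.6 kcal/mol in electronic energy above the separated molecules at ωB97X-D/def2-TZVP//B3LYP-D3(BJ)/def2-SVP in the gas phase. For the step as a whole it gives a -38.4 kcal/mol reaction energy in electronic energy between the separate, relaxed molecules of the two sides at ωB97X-D/def2-TZVP//B3LYP-D3(BJ)/def2-SVP in the gas phase. With B3LYP-D3(BJ)/def2-SVP as the reference, ωB97X-D/def2-TZVP//B3LYP-D3(BJ)/def2-SVP gives a barrier, counted from the separated molecules, that is 7.5 kcal/mol higher, in electronic energy in the gas phase.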